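Two small molecules meet in `[CH:8]#[N+:9][CH2-:2].C[Si](C)(C)C[C:4]#[CH:5]>>C[Si](C)(C)C[C:4]1=[CH:5][CH2:2][N:9]=[CH:8]1`, and the groups on their reacting atoms can be read straight off the drawing. In the first molecule, C8 carries one hydrogen and is triply bonded to N9, which bears the formal positive charge. N9 also holds C2, a methylene end with the formal negative charge. In the second molecule, C5 is the terminal alkyne carbon with its one hydrogen, and C4 bears the trimethylsilylmethyl group. Two bonds form, C8-C4 and C2-C5. The product ring has five members.

As drawn, from left to right, this step is a 1,3-dipolar cycloaddition of a nitrile ylide to an alkyne.

The forecaster pictured the ylide as a very reactive dipole. It reasoned that additions of such a dipole to an unactivated alkyne pass over low barriers. The forecaster argued that the missing activating acceptor on the alkyne should keep the barrier from collapsing entirely. The forecaster reasoned that the step would turn a high-energy dipole and a carbon-carbon triple bond into two new carbon-carbon bonds, an imine and an alkene within a ring. Such a change should be strongly exothermic.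

Here the level is ωB97M-V/def2-TZVP//B3LYP-D3(BJ)/def2-SVP in the gas phase, energies are told in electronic energy and a barrier is measured from the separated molecules, save where something else is named. How high is the saddle point? The calculation gives a 10.2 kcal/mol barrier in electronic energy above the separated molecules at ωB97M-V/def2-TZVP//B3LYP-D3(BJ)/def2-SVP in the gas phase. The blind forecast of 8.0 kcal/mol for the barrier in electronic energy above the separated molecules at ωB97M-V/def2-TZVP//B3LYP-D3(BJ)/def2-SVP in the gas phase turned out 2.2 kcal/mol too low.

That is one number among several for one and the same saddle point. The starting point of the count comes first. The same saddle point shows a 14.6 kcal/mol barrier in electronic energy above the complex of the two partners at ωB97M-V/def2-TZVP//B3LYP-D3(BJ)/def2-SVP in the gas phase. Now the distance between the two starting points. Counted from the complex of the two partners the barrier in electronic energy at B3LYP-D3(BJ)/def2-SVP in the gas phase is 5.9 kcal/mol higher than counted from the separated molecules. Keep basis-set superposition in mind: with a double-zeta basis, partners that sit close use each other's basis functions, so the complex and the saddle point both come out a few kcal/mol too low relative to the separated molecules.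

Next comes the method, with the structures held fixed. Keeping the structures of the saddle point and of the minima on both sides as B3LYP-D3(BJ)/def2-SVP gave them, the barrier in electronic energy above the separated molecules in the gas phase is 7.8 kcal/mol at B3LYP-D3(BJ)/def2-SVP, 12.6 kcal/mol at B3LYP/6-31G(d), 9.5 kcal/mol at M06-2X/6-311+G(d,p), 7.0 kcal/mol at PBE0-D3(BJ)/def2-SVP and 10.2 kcal/mol at ωB97M-V/def2-TZVP. The three shifts from the geometry's own level can be taken one at a time. Set against B3LYP-D3(BJ)/def2-SVP, B3LYP/6-31G(d)//B3LYP-D3(BJ)/def2-SVP raises the barrier, counted from the separated molecules, by 4.8 kcal/mol; both barriers are in electronic energy in the gas phase. Likewise, set against B3LYP-D3(BJ)/def2-SVP, M06-2X/6-311+G(d,p)//B3LYP-D3(BJ)/def2-SVP raises the barrier, counted from the separated molecules, by 1.7 kcal/mol; both barriers are in electronic energy in the gas phase. Last, set against B3LYP-D3(BJ)/def2-SVP, PBE0-D3(BJ)/def2-SVP//B3LYP-D3(BJ)/def2-SVP moves the barrier, counted from the separated molecules, by 0.8 kcal/mol: the two values count as about the same; both barriers are in electronic energy in the gas phase.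

The step ends on a reaction energy of -89.3 kcal/mol in electronic energy between the minima at the two ends of the path at ωB97M-V/def2-TZVP//B3LYP-D3(BJ)/def2-SVP in the gas phase. A second value is a reaction energy of -85.4 kcal/mol in electronic energy between the minima at the two ends of the path at B3LYP-D3(BJ)/def2-SVP in the gas phase. A third is a reaction energy of -93.7 kcal/mol in electronic energy between the separate, relaxed molecules of the two sides at ωB97M-V/def2-TZVP//B3LYP-D3(BJ)/def2-SVP in the gas phase. The blind forecast of -68.0 kcal/mol for the reaction energy in electronic energy between the separate, relaxed molecules of the two sides at ωB97M-V/def2-TZVP//B3LYP-D3(BJ)/def2-SVP in the gas phase turned out 25.7 kcal/mol too high.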